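Which bonds change in the step `O=[C:6]1[O:4][CH2:1][CH:7]=[CH:5][C@@H:8]1C1CC1>>O=[C:6]=[O:4].C1CC1/[CH:8]=[CH:5]\[CH:7]=[CH2:1]`, and what barrier does the calculation give for it?

A cyclopropyl group and a hydrogen sit on C8, which stands between the carbonyl carbon C6 and the alkene carbon C5; the ring oxygen O4 links C6 to the methylene carbon C1, and C1 carries the alkene carbon C7. As drawn, from left to right, this step is a retro-hetero-Diels-Alder loss of carbon dioxide from a 3,6-dihydro-2-pyranone to a diene.

The reactant `O=[C:6]1[O:4][CH2:1][CH:7]=[CH:5][C@@H:8]1C1CC1` is a six-membered cyclic ester. C8-C6 breaks, and C1-O4 breaks. O4-C6 rises to a double bond, which gives the carbon dioxide `O=[C:6]=[O:4]`, in which C6 carries O4 and its carbonyl oxygen. C8-C5 rises to a double bond, C7-C1 rises to a double bond, and C5-C7 drops to a single bond. The product `[CH2:1]=[CH:7]/[CH:5]=[CH:8]\C1CC1` is an open-chain diene on the carbons C8, C5, C7 and C1, with the cyclopropyl group on C8 and a methylene end at C1.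

One level serves throughout, B3LYP-D3(BJ)/def2-SVP, and the energies are electronic; the geometries are those optimised in the gas phase, and a solvent model enters by single-point energies on them; a barrier is counted from the reactant at its lowest located minimum. This step has a barrier of 43.1 kcal/mol in the gas phase and one of 41.7 kcal/mol in a conductor-like polarizable continuum model of acetonitrile: a change of -1.4 kcal/mol. With 493 steps of this class counted, the barrier shifts by a median of -2.4 kcal/mol, in eight of ten steps by -4.2 kcal/mol to -0.8 kcal/mol; this step, itself counted, lies within that span. As for a further step of this class, its barrier in the gas phase less 2.4 kcal/mol stands for the one in the conductor-like model of acetonitrile; the margin that goes with the estimate is 1.8 kcal/mol, the span's greatest distance from the median; such a margin leaves the continuum model's own error aside; with 1.8 kcal/mol of margin on 2.4 kcal/mol, eight cases of ten share the sign of the shift, while its size runs from -4.2 kcal/mol to -0.8 kcal/mol. On the present step 43.1 kcal/mol less 2.4 kcal/mol comes out at 40.7 kcal/mol; the barrier computed in the conductor-like model of acetonitrile is 41.7 kcal/mol, and that leaves 1.0 kcal/mol, inside the margin; without the 2.4 kcal/mol of the rule the gap is 1.4 kcal/mol.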